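Start with what is drawn, the one thing that can be checked without trusting any calculation: `C[C:1](C)=[CH2:9].C[NH:2][N:4]=[C:6]=N>>[H]/N=[C:6](\[N:4]=[N:2]/C)[C:1](C)(C)[CH3:9]`. C1 carries two methyl groups and is doubly bonded to the methylene carbon C9. N2 carries a methyl group and H2, and its neighbour N4 is doubly bonded to C6, whose other double bond goes to a terminal nitrogen.

What has to change to reach the product? H2 has to pass from N2 to C9: N2-H2 breaks and C9-H2 forms. C1-C6 forms as well. N4-N2 rises to a double bond, while C6-N4 and C1-C9 each drop to a single bond. C9 ends as a third methyl group on C1. At the saddle point, the reacting atoms C1, C9, H2, N2, N4 and C6 form a ring of six atoms.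

That saddle point and the minima on both sides were optimised at B3LYP-D3(BJ)/def2-SVP. The levels M06-2X/def2-TZVP and ωB97M-V/def2-TZVP are single points on those geometries. A barrier is always a barrier at some level, so two things have to be asked. What does a change of level do to it? And how high is it at each level?

The terms of the count have to be fixed at this point: energies are given in electronic energy at B3LYP-D3(BJ)/def2-SVP in the gas phase, unless something else is named, and a barrier is counted from the separated molecules.

What does the first change of level do? Going from B3LYP-D3(BJ)/def2-SVP to M06-2X/def2-TZVP//B3LYP-D3(BJ)/def2-SVP, in electronic energy in the gas phase, raises the barrier, counted from the separated molecules, by 8.3 kcal/mol. And the second change? Going from B3LYP-D3(BJ)/def2-SVP to ωB97M-V/def2-TZVP//B3LYP-D3(BJ)/def2-SVP, in electronic energy in the gas phase, raises the barrier, counted from the separated molecules, by 8.6 kcal/mol.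

Those are differences, and the height itself is still open. How high does the saddle point stand at each level? With the saddle point and the minima on both sides kept as optimised at B3LYP-D3(BJ)/def2-SVP, the barrier in electronic energy above the separated molecules in the gas phase comes to 30.1 kcal/mol at B3LYP-D3(BJ)/def2-SVP, 38.4 kcal/mol at M06-2X/def2-TZVP and 38.7 kcal/mol at ωB97M-V/def2-TZVP.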